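Question: what happens, bond by bond, in the step `O=C[C:2](C=O)=[S+:5][O-:3].CS[CH:4]=[CH2:6]>>CS[C@@H:4]1[C:2](C=O)(C=O)[S:5][O:3][CH2:6]1`, and how high is its barrier?

Start with the groups on the reacting atoms. Partner A is `O=C[C:2](C=O)=[S+:5][O-:3]`, which bears C2, O3 and S5, and partner B is `[CH2:6]=[CH:4]SC`, which bears C4 and C6. C2 carries two aldehyde groups and is double-bonded to S5, which bears O3; S5 has the formal positive charge and O3 the formal negative one. C4 carries the methylthio group, and C6 is the methylene end of the double bond C4-C6.

As drawn, from left to right, this step is a 1,3-dipolar cycloaddition of a sulfine (a thiocarbonyl oxide) to an alkene.

Two bonds form, C2-C4 and O3-C6, and these close a ring of five atoms: C2, C4, C6, O3 and S5. C2-S5 drops to a single bond, and C4-C6 drops to a single bond. Do the new bonds form in one stage, and which has come further at the transition state?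

The transition state is endo, with methylthio as the reference group, and its reacting atoms form a ring of five atoms. The optimised structure has C2-C4 at 2.84 Å and O3-C6 at 1.74 Å at the transition state. The product has C2-C4 at 1.55 Å at the product end of the path and O3-C6 at 1.42 Å.

The charges are IAO charges and the bond orders are of Wiberg's kind, in the IAO basis, at B3LYP-D3(BJ)/def2-SVP. On that scale, C2-C4 has covered 14% of the way to its product bond order at the transition state, and O3-C6 has covered 59% of the way to its product bond order. Along the path O3-C6 changes before C2-C4, and along the path the bonds change in one stage. The remaining bonds of the ring show C2-S5 with a bond order of 1.16 at the transition state, C4-C6 with a bond order of 1.33 and S5-O3 with a bond order of 1.07. Where does this point lie between reactants and product? The two forming bonds have made 36% of their change in bond order on average, and the transition state is early.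

Which partner gives electrons? Partner B has given up 0.44 e of charge at the transition state, and partner A has taken up 0.44 e of charge at the transition state. On the orbital side, the gap from the HOMO of partner A to the LUMO of partner B at B3LYP-D3(BJ)/def2-SVP, 7.7 eV, is larger than the gap from the HOMO of partner B to the LUMO of partner A at B3LYP-D3(BJ)/def2-SVP, 1.4 eV.

What does it cost to bend each partner into shape? Here the level is ωB97X-D/def2-TZVP//B3LYP-D3(BJ)/def2-SVP in the gas phase, energies are told in free energy (low modes after Grimme, 1 atm) and a barrier is measured from the separated molecules, save where something else is named. For the bending, the electronic distortion energy of partner A at B3LYP-D3(BJ)/def2-SVP in the gas phase, 12.6 kcal/mol, and that of partner B, 13.1 kcal/mol, are about the same. Set against this stands an electronic interaction energy of -25.9 kcal/mol between the two distorted partners at the transition state at B3LYP-D3(BJ)/def2-SVP in the gas phase.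

How high is the climb, and where does the step end? The calculation gives a barrier of 32.3 kcal/mol at ωB97X-D/def2-TZVP//B3LYP-D3(BJ)/def2-SVP in the gas phase, in free energy (low modes after Grimme, 1 atm), above the separated molecules. The step closes with a -12.3 kcal/mol reaction energy at ωB97X-D/def2-TZVP//B3LYP-D3(BJ)/def2-SVP in the gas phase, in free energy (low modes after Grimme, 1 atm), between the separate, relaxed molecules of the two sides.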